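One group separates the two reactions: the diene `[CH2:4]=[CH:3]/[CH:5]=[CH:2]/C` carries a methyl group on C2, and the diene `[CH2:4]=[CH:3]/[CH:5]=[CH:2]/Cl` carries a chloro group in the same position. The partner in both members is the dinitrile `N#C/[CH:7]=[CH:8]/C#N`. In each member C2-C8 and C4-C7 form and close a six-membered ring. C3-C5 rises to a double bond, while C4-C3, C5-C2 and C7-C8 drop to single bonds. The varied group thus sits directly on an atom that gains a bond. The comparison concerns these two members alone, and two matters stay open. What does the exchange at C2 do to the barrier? And does anything change at the transition state, whether at the bond that C2 makes, at the bond made by the other end of the diene, or at neither?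

Barriers are counted from the separated molecules; unless something else is named they are given in electronic energy, in the gas phase, at ωB97M-V/def2-TZVP//B3LYP-D3(BJ)/def2-SVP. As computed, from the methyl member to the chloro member the barrier in electronic energy above the separated molecules at ωB97M-V/def2-TZVP//B3LYP-D3(BJ)/def2-SVP in the gas phase goes up by 2.1 kcal/mol, from 14.8 kcal/mol to 16.9 kcal/mol.

What happens at the reacting atoms? The bond to ask about is C2-C8, on the carbon that carries the group, and beside it C4-C7, at the methylene end of the diene. Bond orders are Wiberg bond orders in the IAO basis, at B3LYP-D3(BJ)/def2-SVP. The optimised distances come next: C2-C8 at the transition state of the methyl member, 2.28 Å, is longer than C4-C7, 2.24 Å, and C4-C7 at the transition state of the chloro member, 2.22 Å, is shorter than C2-C8, 2.27 Å. Set side by side, the two members are about the same in the C4-C7 distance, the C2-C8 distance, the mean share of their change in bond order that the two forming bonds have made and the synchronicity, all at the transition state.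

How do the two new bonds stand against each other within each member? Here, at the transition state of the methyl member, C4-C7 and C2-C8 are about equally far along, and at the transition state of the chloro member, C4-C7 and C2-C8 are about equally far along. As for the place of the saddle point on the path, the transition state is early in both members.

Where does each step end? In the calculation, the reaction energy in electronic energy between the separate, relaxed molecules of the two sides at ωB97M-V/def2-TZVP//B3LYP-D3(BJ)/def2-SVP in the gas phase for the methyl member, -48.3 kcal/mol, is lower than that for the chloro member, -46.1 kcal/mol.

Returning to the computed barrier, the barrier in electronic energy above the separated molecules at B3LYP-D3(BJ)/def2-SVP in the gas phase for the methyl member, 9.5 kcal/mol, is lower than that for the chloro member, 11.2 kcal/mol.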